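In `Cl[C:1]#[N+:2][N-:5]c1ccccc1.Brc1ccc([C:4]#[CH:3])cc1>>Cl[c:1]1[n:2][n:5](-c2ccccc2)[c:4](-c2ccc(Br)cc2)[cH:3]1`, chlorine sits on C1 and a phenyl ring on N5 of one reactant, a para-bromophenyl ring sits on C4 of the other, and C3 carries a hydrogen. The chlorine-bearing reactant is an open chain of three reacting atoms. C1 is triply bonded to N2, which bears a formal positive charge, and N2 is singly bonded to N5, which bears a formal negative charge. The other reactant is a bromobenzene with a carbon-carbon triple bond, C3-C4, attached at the position para to the bromine, and C3 is the terminal carbon of that triple bond. The two molecules join end to end. C1-C3 forms between the chlorine-bearing carbon and the terminal carbon, and in the same step N5-C4 forms between the phenyl-bearing nitrogen and the aryl-bearing carbon. No bond breaks in the drawing. The product has a new ring of five atoms, three carbons and two adjacent nitrogens, and it carries no formal charges. C1-N2 and C3-C4, each triple as drawn in the reactants, are now bonds of that ring, and N2 is the one ring atom that bears no group.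

This reaction's class has a card (a summary in numbers, counted over reactions of one class), which rests on 31 reactions of our own computing; each is, as drawn, a 1,3-dipolar cycloaddition of a nitrile imine to an alkyne; they all pair a nitrile imine with a terminal alkyne; for each the path counted is the one that bonds the substituted carbon of the alkyne to the nitrogen end of the dipole; their size: 17 to 23 non-hydrogen atoms in all. Measured from the separated molecules, every barrier here is an electronic energy at ωB97M-V/def2-TZVP//B3LYP-D3(BJ)/def2-SVP in the gas phase. On the card the middle eight tenths of the barriers run from 1.7 kcal/mol to 7.0 kcal/mol, around a median of 3.2 kcal/mol. On its own members, one left out at a time, the card's estimate errs by 2.1 kcal/mol on the mean and stays within two kcal/mol for 55% of them. For this reaction the estimate, the median of the other members, is 3.5 kcal/mol. This reaction's calculated barrier is 2.4 kcal/mol. This reaction's barrier falls inside the span of eight of ten of the card's barriers. At 1.1 kcal/mol too high, the estimate's miss is smaller than the card's mean error of 2.1 kcal/mol. At the saddle point, for C1-C3 the card's middle eight tenths run from 2.26 Å to 2.34 Å, the card's estimate is 2.30 Å, the calculated length 2.30 Å; for N5-C4 the card's middle eight tenths run from 2.55 Å to 2.81 Å, the card's estimate is 2.67 Å, the calculated length 2.80 Å.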